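A: Read the groups off the drawing: `[OH+]=[C:7]([CH:5]=[CH2:4])/[CH:6]=[CH:2]/[c:9]1ccccc1>>O[C:7]1=[CH:6][C@@H:2]([c:9]2ccccc2)[CH2:4][CH+:5]1`. C7 carries the protonated carbonyl oxygen and two arms, each with a carbon-carbon double bond. One arm is C5 with its terminal methylene C4, and it bears no substituent. The other arm is C6 and C2, and C2 bears the phenyl ring through C9.

B: Where does the formal positive charge stand on each side?

A: In the reactant it stands on the oxygen, which also carries a hydrogen. In the product it stands on C5, and the oxygen is a neutral hydroxy group on C7.

B: Which atoms meet?

A: The two ends of the arms, C4 and C2. C4-C2 forms, and a five-membered ring closes, made up of C7, C6, C2, C4 and C5. That is the one new bond, and no bond breaks.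

B: What becomes of the double bonds in the arms?

A: C4-C5 drops to a single bond, and C6-C2 drops to a single bond. In the drawn product, C7 and C6 share the one double bond of the ring.

B: And C2 itself?

A: It becomes a ring carbon with four different neighbours: hydrogen, C9, C4 and C6. The product is drawn with a defined configuration at that centre.

B: How high is the barrier to this ring closure?

A: Each number in a solvent rests on single points at the gas-phase geometries, in electronic energy at B3LYP-D3(BJ)/def2-SVP, and is set against the gas phase; the barrier is counted from the minimum at the reactant end of the path; up to 0.5 kcal/mol counts as about the same. For the closure the calculation finds a barrier of 24.7 kcal/mol in the gas phase.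

B: The conductor-like model lowers the barrier by 3.3 kcal/mol in acetonitrile and lowers it by 1.8 kcal/mol in toluene.

A: SMD lowers the barrier by 4.4 kcal/mol in acetonitrile and lowers it by 2.3 kcal/mol in toluene.

B: For acetonitrile SMD leaves the barrier 1.1 kcal/mol below the conductor-like model's, the larger of the two gaps between the models.

A: The charges are IAO charges.

B: The labelled atoms as drawn are C7 bearing the oxygen, C5 and C4 of the unsubstituted arm, C6 and C2 of the phenyl-bearing arm, and C9 of the phenyl ring; C4-C2 forms, C4-C5 and C6-C2 drop to single bonds, and C5-C7 and C2-C9 are drawn single on both sides.

A: Signs aside, the labelled atoms bear 0.21 e less charge at the transition state than at the reactant end of the path. In every 100 steps computed alike whose labelled atoms bear over 0.10 e less charge, signs aside, at the transition state, acetonitrile in the conductor-like model lowers the barrier in 31, raises it in 33 and leaves it about the same in 36: this step belongs to the 31 with the lower barrier; in SMD acetonitrile lowers this step's barrier.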